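`C[C:4](C)=[C:6]=O.C[C:2]#[C:9]Br`

Which bonds between C4, C6, C2 and C9 have to be made and broken in `C[C:4](C)=[C:6]=O.C[C:2]#[C:9]Br>>C[C:4]1(C)[C:6](=O)[C:9](Br)=[C:2]1C`?

The step drawn here, read from left to right, is a [2+2] cycloaddition of a ketene with an alkyne to a cyclobutenone.

What are the two molecules on the left? `C[C:4](C)=[C:6]=O` is the ketene: C4 bears two methyl groups and is doubly bonded to C6, and C6 is doubly bonded to oxygen. `C[C:2]#[C:9]Br` is the alkyne: a triple bond joins C2, which bears a methyl group, to C9, which bears bromine.

What stands on the right? `C[C:2]1=[C:9](Br)[C:6](=O)[C:4]1(C)C` is the cyclobutenone, one molecule, and its four-membered ring runs C4, C6, C9, C2. C6 is the carbonyl carbon of the ring, and C4 has four carbon neighbours.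

Which bonds are new, and which are gone? C4-C2 forms and C6-C9 forms, two new bonds. Nothing breaks outright. C4-C6 drops to a single bond. C9-C2, triple in the alkyne, is double in the cyclobutenone.

Each reaction energy is taken between the separate, relaxed molecules of the two sides; the comparison is of electronic energies in the gas phase; the two levels differ in how the energy is computed, not in the structures: the geometries are those of B3LYP-D3(BJ)/def2-SVP.

For this step the calculation gives a reaction energy of -46.3 kcal/mol at B3LYP/def2-SVP and of -53.6 kcal/mol at B3LYP-D3(BJ)/def2-SVP; that is a shift of -7.3 kcal/mol.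

Over 76 counted steps of this class, the median shift is -5.5 kcal/mol and eight of ten fall between -7.5 kcal/mol and -4.1 kcal/mol; among those counted, this step lies inside that span.

As to a further step of the class, the estimate of the reaction energy at B3LYP-D3(BJ)/def2-SVP is the value at B3LYP/def2-SVP less 5.5 kcal/mol, allowing 2.0 kcal/mol (how far that span reaches from its median); the margin tells how well the one level can stand in for the other in this class, not how accurate either is.

On this step: -46.3 kcal/mol less 5.5 kcal/mol gives -51.8 kcal/mol; the calculation at B3LYP-D3(BJ)/def2-SVP has -53.6 kcal/mol; the two values lie 1.8 kcal/mol apart, inside the margin.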